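Which groups sit on the reacting atoms of `CO[C:9]1=[C:2](OC)[C@H:6](OC(F)(F)F)[C:5]1=O>>CO[C:9](/[C:2](OC)=[CH:6]\OC(F)(F)F)=[C:5]=O`? The left side is a cyclobutenone, a four-membered ring of C9, C2, C6 and C5. C9 and C2 share the ring's double bond, and each of them carries a methoxy group. C6 carries a hydrogen and a trifluoromethoxy group. C5 is the carbonyl carbon, with its oxygen outside the ring, and it stands between C6 and C9.

Which bond of the ring is lost? On the right side C5 and C6 have no bond between them, so C5-C6 breaks. The four carbons remain joined as a chain that runs C5, C9, C2, C6, with the oxygen at one end beyond C5 and the trifluoromethoxy group at the other end on C6.

What becomes of the three ring bonds that remain? C5-C9 rises to a double bond, and C5 then carries two double bonds, one to C9 and one to its oxygen: that end of the product is a ketene. C2-C6 rises to a double bond. C9-C2 drops to a single bond, and it links the two unsaturated units of the product.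

Where do the substituents end up? Each stays on its own carbon. The methoxy group on C9 now stands on the ketene carbon next to C5. The methoxy group on C2 and the trifluoromethoxy group on C6 stand at the two ends of the new double bond, and the hydrogen stays on C6. Left and right hold the same atoms, so one molecule turns into an isomer of itself.

How high is the saddle point between these two structures?

Energies are electronic, at B3LYP-D3(BJ)/def2-SVP; the barrier is counted from the minimum at the reactant end of the path; each number in a solvent rests on single points at the gas-phase geometries and is set against the gas phase; 0.5 kcal/mol or less counts as about the same. For this opening of the ring the calculation finds a barrier of 34.4 kcal/mol in the gas phase.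

The conductor-like model raises the barrier by 1.3 kcal/mol in acetonitrile and raises it by 0.7 kcal/mol in toluene. SMD raises the barrier by 1.8 kcal/mol in acetonitrile and raises it by 1.3 kcal/mol in toluene. Between the conductor-like model and SMD the barrier differs most for toluene: by 0.6 kcal/mol, SMD's being the higher.

By charge is meant the IAO charge. The labelled atoms are C9, C2, C6 and C5, the carbons of the ring as drawn in the reactant: C5-C6 breaks, C5-C9 rises to a double bond, C2-C6 rises to a double bond and C9-C2 drops to a single bond. The labelled atoms bear about as much charge, whatever its sign, at the transition state as at the reactant end of the path. Of every 100 steps computed alike whose labelled atoms bear about as much charge, signs aside, at the transition state, acetonitrile in the conductor-like model lowers the barrier in 48, leaves it about the same in 35 and raises it in 17: this step is one of the 17 with the higher barrier; in SMD acetonitrile raises this step's barrier.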